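Which bonds have to be made and broken, atom by atom, in `CS[C:9](=[S:2])[O:4][C@@H:6](CC(C)C)[CH3:1]>>CS[C:9]([SH:2])=[O:4].CC(C)C[CH:6]=[CH2:1]`?

The step drawn here, read from left to right, is a Chugaev elimination.

The labels settle this. H1-S2 forms. H1-C1 breaks, and C6-O4 breaks. That gives one new bond and two bonds lost. Three bonds stay in place and change their order: C1-C6 rises to a double bond, O4-C9 rises to a double bond, and C9-S2 drops to a single bond.

What is the starting molecule? The reactant `CS[C:9](=[S:2])[O:4][C@H:6]([CH3:1])CC(C)C` is a xanthate ester. C9 is its thiocarbonyl carbon, and it carries three groups: S2 as the doubly bonded sulfur, O4 as the ester oxygen, and a methylthio group, which no bond change of this step touches.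

What stands on the alkyl side of O4? O4 is bonded to C6, a secondary carbon and a stereocentre as drawn. C6 carries one hydrogen, the isobutyl group and C1. C1 is a methyl carbon with three hydrogens, and H1 is one of them. So the hydrogen that moves starts on the carbon next to the one that holds the oxygen, and it ends on S2, the thiocarbonyl sulfur.

What comes out? The one reactant gives two molecules. The alkene `[CH2:1]=[CH:6]CC(C)C` has C1 and C6 as its doubly bonded carbons: C1 is now a methylene end with two hydrogens, and C6 keeps its hydrogen and its isobutyl group, with the stereocentre gone. The other product, `CS[C:9](=[O:4])[SH:2]`, holds C9 as a carbonyl carbon with O4 as its oxygen, S2 with the former H1 as a thiol group, and the methylthio group as it was.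

Which atoms make up the reacting core? At the saddle point the reacting atoms form a ring of six atoms: H1, S2, C9, O4, C6 and C1. Beyond hydrogens, the groups on the atoms of this ring are the isobutyl group on C6 and the methylthio group on C9.

At B3LYP-D3(BJ)/def2-SVP in the gas phase: electronic energies, counted from the minimum at the reactant end of the path; a bond's progress is the share made of its change in Wiberg bond order between the path's two ends. The step has a barrier of 33.5 kcal/mol and a reaction energy of +11.1 kcal/mol. The saddle point in numbers: H1-S2 1.81 Å (bond order 0.33), H1-C1 1.25 Å (bond order 0.58) and C6-O4 2.18 Å (bond order 0.23).

The 61 steps of its class, computed alike, have a median of 45% for how far the three forming and breaking bonds have come at the saddle point, and eight of ten lie between 40% and 51%; here it is 49% on the mean: this step lies inside that span. Of these steps the half with a reaction energy of +3.3 kcal/mol or under has its saddle points at a median of 42%, the other half at 48%: in this class the bonds have come less far at the saddle points of the steps with the lower reaction energies; this step is of the half with the higher reaction energies. Three classes computed alike, in the order of their median reaction energies, each with that median and with the median of how far the bonds have come at its saddle points: 357 steps of the kind a 1,3-dipolar cycloaddition of a nitrile sulfide to an alkyne: -75.0 kcal/mol, 18%; 195 steps of the kind a rearrangement of an isocyanide to a nitrile: -19.3 kcal/mol, 61%; this step's own class, 61 steps: +3.3 kcal/mol, 45%. In this step's class the bonds have come within 6 points of the class's median in eight of ten or more of the steps: so much to allow for on a next step of the class; less far the lower that next step's reaction energy.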